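Trust nothing yet, and begin with the drawing. The reactant is `C[N+:9](C)([O-:4])[CH2:7][C:6]#[C:5]C1CCCC1`. N9 carries two methyl groups and O4, and the formal charges stand on these two atoms, plus on N9 and minus on O4. C7 is a methylene group between N9 and the alkyne carbon C6. C5, the other alkyne carbon, bears the cyclopentyl ring. The product is `C[N:9](C)[O:4][C:5](C1CCCC1)=[C:6]=[CH2:7]`. Here O4 links N9 to C5, the two methyl groups are still on N9, and the ring is still on C5.

Set the two drawings side by side. C5-O4 forms. C7-N9 breaks. C6-C7 rises to a double bond. C5-C6 is drawn triple on one side and double on the other. As drawn, from left to right, this step is a [2,3] shift of propargylamine N-oxides to O-allenyl hydroxylamines.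

The drawings settle the connectivity and nothing about energy, so a sceptic has questions. How high is the barrier for this change? From which starting point is it counted? What do other levels give on the same structures? What happens once a continuum medium is added?

A number means nothing until its terms are fixed. What follows is electronic energy at ωB97M-V/def2-TZVP on geometries from B3LYP-D3(BJ)/def2-SVP in the gas phase, with each barrier counted from the reactant at its lowest located minimum, wherever nothing else is named. On those terms, the calculation finds a 22.5 kcal/mol barrier in electronic energy above the reactant at its lowest located minimum at ωB97M-V/def2-TZVP//B3LYP-D3(BJ)/def2-SVP in the gas phase.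

Is that zero the only possible one? The path has a minimum of its own at the reactant end, and a second count can start there. From that point, the same saddle point carries a 20.4 kcal/mol barrier in electronic energy above the minimum at the reactant end of the path at ωB97M-V/def2-TZVP//B3LYP-D3(BJ)/def2-SVP in the gas phase.

Next comes the method, with the structures held fixed. Turning to the level of theory, level after level on the same structures (the saddle point and the minima on both sides, from B3LYP-D3(BJ)/def2-SVP), the barrier in electronic energy above the reactant at its lowest located minimum in the gas phase reads 13.1 kcal/mol at B3LYP-D3(BJ)/def2-SVP, 14.6 kcal/mol at B3LYP/6-31G(d), 16.7 kcal/mol at B3LYP-D3(BJ)/def2-TZVP, 22.6 kcal/mol at ωB97X-D/6-311+G(d,p) and 22.5 kcal/mol at ωB97M-V/def2-TZVP.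

Each of these can also be compared with the level that produced the geometry. For the first comparison, from B3LYP-D3(BJ)/def2-SVP to B3LYP/6-31G(d)//B3LYP-D3(BJ)/def2-SVP the barrier, counted from the reactant at its lowest located minimum, rises by 1.5 kcal/mol; both barriers are in electronic energy in the gas phase. In the second, from B3LYP-D3(BJ)/def2-SVP to B3LYP-D3(BJ)/def2-TZVP//B3LYP-D3(BJ)/def2-SVP the barrier, counted from the reactant at its lowest located minimum, rises by 3.6 kcal/mol; both barriers are in electronic energy in the gas phase. In the third, from B3LYP-D3(BJ)/def2-SVP to ωB97X-D/6-311+G(d,p)//B3LYP-D3(BJ)/def2-SVP the barrier, counted from the reactant at its lowest located minimum, rises by 9.5 kcal/mol; both barriers are in electronic energy in the gas phase.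

What remains is the medium. Two solvents enter, each through two continuum models. For the first solvent, the barrier, counted from the reactant at its lowest located minimum, rises by 4.6 kcal/mol on the way from the gas phase into a conductor-like polarizable continuum model of acetonitrile, at B3LYP-D3(BJ)/def2-SVP, in electronic energy. In its second model, the barrier, counted from the reactant at its lowest located minimum, rises by 2.8 kcal/mol on the way from the gas phase into the SMD (solvation model based on density) continuum model of acetonitrile, at B3LYP-D3(BJ)/def2-SVP, in electronic energy. For the other solvent, the barrier, counted from the reactant at its lowest located minimum, rises by 2.6 kcal/mol on the way from the gas phase into a conductor-like polarizable continuum model of toluene, at B3LYP-D3(BJ)/def2-SVP, in electronic energy. In its second model, the barrier, counted from the reactant at its lowest located minimum, rises by 1.4 kcal/mol on the way from the gas phase into the SMD (solvation model based on density) continuum model of toluene, at B3LYP-D3(BJ)/def2-SVP, in electronic energy.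

One question is left: where does the step lead? The step has a reaction energy that comes to -20.8 kcal/mol in electronic energy between the minima at the two ends of the path at B3LYP-D3(BJ)/def2-SVP in the gas phase. The path ends with a reaction energy that comes to -15.5 kcal/mol in electronic energy between the minima at the two ends of the path at ωB97M-V/def2-TZVP//B3LYP-D3(BJ)/def2-SVP in the gas phase.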